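Question: which bonds are made and broken in `O=[C:9]=[C:6](F)F.Cl[C:7]#[CH:2]>>O=[C:9]1[C:6](F)(F)[C:7](Cl)=[CH:2]1`, and where does the barrier of this step stand among steps of its class? The step drawn here, read from left to right, is a [2+2] cycloaddition of a ketene with an alkyne to a cyclobutenone. Two bonds have to be made, C6-C7 and C9-C2, and none has to be broken outright: C6-C9 drops to a single bond, and the triple bond C2-C7 becomes a double bond. In the ketene `O=[C:9]=[C:6](F)F`, the central carbon C9 bears the oxygen and the terminal carbon C6 bears two fluorines. In the alkyne `[CH:2]#[C:7]Cl`, C7 bears the chlorine and C2 bears the hydrogen. The product `O=[C:9]1[CH:2]=[C:7](Cl)[C:6]1(F)F` has a new four-membered ring of C9, C6, C7 and C2, in which the carbonyl carbon C9 is joined to both C6 and C2. Geometries from B3LYP-D3(BJ)/def2-SVP; on them electronic energies in the gas phase, barriers from the separated molecules. -4.1 kcal/mol: by so much this step's barrier moves from B3LYP/def2-SVP, 9.4 kcal/mol, to B3LYP-D3(BJ)/def2-SVP, 5.3 kcal/mol. For that change the class's median is -5.9 kcal/mol over 73 steps computed alike; eight of ten lie between -7.9 kcal/mol and -4.5 kcal/mol; this step lies over the upper end of that span. What carries over to a next step computed alike is the barrier at B3LYP/def2-SVP plus the class's median, with an allowance of 2.0 kcal/mol, as an estimate of the barrier at B3LYP-D3(BJ)/def2-SVP: eight of ten or more of the counted steps lay inside. For this step the sum of 9.4 kcal/mol and the median is 3.5 kcal/mol; the barrier at B3LYP-D3(BJ)/def2-SVP is 5.3 kcal/mol, 1.8 kcal/mol away, within the allowance; without the median the distance is 4.1 kcal/mol; the allowance is the greater distance from the median to an end of the span, so a step past the end nearer the median may still lie within it. This step belongs to the 73 steps counted.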